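`CC(=O)O[C@:9]1(C)[CH2:2][CH:5]=[N:4]1>>CC(=O)O/[C:9](C)=[N:4]/[CH:5]=[CH2:2]`

`CCO[C@@:9]1(C)[CH2:2][CH:5]=[N:4]1>>CCO/[C:9](C)=[N:4]/[CH:5]=[CH2:2]`

Each of the two reactions drawn here, read from left to right, is a four-electron ring opening of a 1-azetine.

Both reactants share a four-membered ring of three carbons and one nitrogen, with one carbon-nitrogen double bond in the ring and a methyl group on the ring carbon opposite the double bond's carbon. The ring runs from C9 through C2 and C5 to N4 and back to C9; C2 is a methylene carbon, and C5 carries one hydrogen and is double-bonded to N4. In both reactions C2-C9 breaks, and no bond forms between atoms that were apart. C2-C5 rises to a double bond, N4-C9 rises to a double bond, and C5-N4 drops to a single bond. The one group that is changed stands on C9, joined through oxygen: an acetoxy group in the acetoxy member, an ethoxy group in the ethoxy member. C9, the atom that carries it, loses the ring bond to C2. Each product is an open chain with a terminal methylene at C2, linked through C5 and N4 to C9, which keeps its methyl group and its oxygen group.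

Two barriers that lie 1.0 kcal/mol or less apart count as too close to call; the energies in both media rest on the geometries optimised in the gas phase; every barrier below is an electronic energy at B3LYP-D3(BJ)/def2-SVP; the zero of both barriers is the reactant at its lowest located minimum.

The barriers in the gas phase are 28.8 kcal/mol for the acetoxy member and 21.7 kcal/mol for the ethoxy member: the ethoxy member has the lower one, by 7.1 kcal/mol.

In a conductor-like polarizable continuum model of toluene, the acetoxy member has a barrier of 29.5 kcal/mol and the ethoxy member one of 22.3 kcal/mol: the ethoxy member has the lower one, by 7.2 kcal/mol.

The acetoxy member's barrier moves by +0.7 kcal/mol from the gas phase to the conductor-like model of toluene, the ethoxy member's by +0.6 kcal/mol; the ethoxy member's barrier less the acetoxy member's makes a gap of -7.1 kcal/mol before the change and of -7.2 kcal/mol after, a move of 0.1 kcal/mol.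

Taking the counted pairs of the class together, 399 pairs of 336 reactions, the same change of medium moves a barrier by 0.2 kcal/mol in the median and a pair's gap by 0.2 kcal/mol, sizes without sign; eight of ten gaps move by 0.5 kcal/mol or less; where the gap is called in the gas phase, in 266 pairs, the order holds in the conductor-like model of toluene in 256, turns in none and is too close to call in 10; this pair is one of those counted.

Turning to a further pair of the class, the estimate of the gap in the conductor-like model of toluene is the gap in the gas phase, to within 0.5 kcal/mol in eight cases of ten; a single barrier moves no further here than a gap: 0.2 kcal/mol in the median against 0.2 kcal/mol; the 0.5 kcal/mol comes from the spread of the gaps' moves and holds nothing of the error of the continuum model.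

This pair's gap moves by 0.1 kcal/mol, within the 0.5 kcal/mol that eight of ten keep; the ethoxy member has the lower barrier in the gas phase and in the conductor-like model of toluene alike: the order holds.

How often such an estimate holds was counted on some computed cases of the class; for further cases it may hold less often.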